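Start with what sits on the reacting atoms in `CC(=O)[N-:3][N+:8](C)=[CH2:4]`: N3 carries an acetyl group and a formal negative charge, and the next atom along, N8, carries a methyl group, a formal positive charge and a double bond to the methylene carbon C4. In the other molecule, `c1csc([C:7]#[CH:1])c1`, the triple bond runs from C7, which carries a thiophene ring through the ring carbon next to sulfur, to C1, the end of the alkyne with one hydrogen on it. That gives a chain of three atoms with N3 and C4 at its ends, and the alkyne brings two carbons. Three atoms and two atoms make a five-membered ring.

The reaction as drawn is `CC(=O)[N-:3][N+:8](C)=[CH2:4].c1csc([C:7]#[CH:1])c1>>CC(=O)[N:3]1[N:8](C)[CH2:4][C:7](c2cccs2)=[CH:1]1`. Walk around the new ring of the product: N3 still bears the acetyl group, then comes N8 with its methyl group, then C4 with its two hydrogens, then C7 with the thiophene ring, then C1 with its hydrogen, which closes back on N3. C4-C7 is a new bond, with the thiophene-bearing carbon meeting the methylene end, and N3-C1 is the other new bond, with the hydrogen-bearing end of the alkyne meeting the acetyl-bearing nitrogen. The product has no formal charge on N3 or N8. This is one step with one saddle point. How high does that saddle point stand?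

Each number in a solvent rests on single points at the gas-phase geometries, in electronic energy at B3LYP-D3(BJ)/def2-SVP, and is set against the gas phase; the barrier is counted from the complex of the two partners; up to 0.5 kcal/mol counts as about the same. The calculation gives this step a barrier of 10.5 kcal/mol in the gas phase. The acetyl group stays on N3 and the thiophene ring stays on C7 from one end of the step to the other. The conductor-like model raises the barrier by 1.4 kcal/mol in acetonitrile and raises it by 0.7 kcal/mol in toluene. SMD raises the barrier by 0.9 kcal/mol in acetonitrile and raises it by 0.5 kcal/mol in toluene: the second counts as about the same as in the gas phase. The conductor-like model and SMD lie within 0.5 kcal/mol of each other in the barrier, for each solvent. Charges are IAO charges. The labelled atoms are, as drawn, the nitrogens N3 and N8, the methylene carbon C4 and the alkyne carbons C7 and C1; at them C4-C7 and N3-C1 form, C4-N8 drops to a single bond and C7-C1 drops to a double bond. The labelled atoms bear 0.15 e less charge, whatever its sign, at the transition state than at the reactant end of the path. Take 100 steps computed alike whose labelled atoms bear over 0.10 e less charge, signs aside, at the transition state: acetonitrile in the conductor-like model lowers the barrier in 31 of them, leaves it about the same in 36 and raises it in 33; this step is among the 33 with the higher barrier; in SMD acetonitrile raises this step's barrier.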